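`C[N:9]1[C:6](=[O:4])[C:5](=O)[C:1](Cl)=[C:2]1c1c(F)c(F)c(F)c(F)c1F>>C/[N:9]=[C:2](\c1c(F)c(F)c(F)c(F)c1F)[C:1](Cl)=[C:5]=O.[C-:6]#[O+:4]`

`COc1cccc([C:2]2=[C:1](Cl)[C:5](=O)[C:6](=[O:4])[N:9]2C)c1>>COc1cccc(/[C:2]([C:1](Cl)=[C:5]=O)=[N:9]\C)c1.[C-:6]#[O+:4]`

Read from left to right, both reactions drawn here are of one class: each is a loss of carbon monoxide from a pyrrole-2,3-dione to an imidoylketene.

The single change between the two structures is the group on C2. The pentafluorophenyl member carries a phenyl ring with fluorine on all five free positions; the 3-methoxyphenyl member carries a phenyl ring with one methoxy group, meta to the bond to C2. The rest is drawn alike in both reactions.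

Each reactant is a five-membered ring of N9, C6, C5, C1 and C2. N9 bears a methyl group, C6 and C5 are neighbouring carbonyl carbons, with O4 on C6, C1 bears chlorine, and C1-C2 is the ring double bond.

Two bonds break: N9-C6 and C6-C5. None forms as drawn. The ring opens, and C6 and O4 end up as carbon monoxide, a product common to both reactions. C6-O4 rises to a triple bond; in the open chain, N9-C2 rises to a double bond, C1-C2 drops to a single bond and C5-C1 rises to a double bond. That chain is the second product: N9 is an imine nitrogen that keeps its methyl group, C1 keeps its chlorine, and C5 with its oxygen forms the ketene end.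

The changed group stands directly on C2, an atom whose two ring bonds both change order. C2 lies next to N9, one end of a breaking bond. The bond from C2 to the group stays intact.

One set of geometries, from B3LYP-D3(BJ)/def2-SVP, serves both levels; the two barriers have the same kind of zero: the reactant at its lowest located minimum; every barrier below is an electronic energy in the gas phase; at 1.0 kcal/mol or less a gap counts as too close to call.

For the pentafluorophenyl member the barrier at B3LYP-D3(BJ)/def2-SVP is 48.2 kcal/mol, for the 3-methoxyphenyl member it is 51.1 kcal/mol: the pentafluorophenyl member has the lower barrier, by 2.9 kcal/mol.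

At ωB97M-V/def2-TZVP the calculation gives 45.6 kcal/mol for the pentafluorophenyl member and 47.8 kcal/mol for the 3-methoxyphenyl member; between the two lies a gap of 2.2 kcal/mol, the pentafluorophenyl member being the lower.

Between B3LYP-D3(BJ)/def2-SVP and ωB97M-V/def2-TZVP the two barriers move by -2.6 kcal/mol (the pentafluorophenyl member) and -3.3 kcal/mol (the 3-methoxyphenyl member); with its sign, as the 3-methoxyphenyl member's barrier less the pentafluorophenyl member's, the gap reads +2.9 kcal/mol and then +2.2 kcal/mol: a move of 0.7 kcal/mol.

Among 202 counted pairs that 139 reactions of the class form, by size, the median move is 2.7 kcal/mol for a barrier and 0.5 kcal/mol for a gap, and eight gaps of ten move by 1.0 kcal/mol or less; of the 139 pairs whose gap is called at B3LYP-D3(BJ)/def2-SVP, the order at ωB97M-V/def2-TZVP is the same in 118, the reverse in none and too close to call in 21; this pair is among those counted.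

For a further pair of this class, the estimate of the gap at ωB97M-V/def2-TZVP is the gap at B3LYP-D3(BJ)/def2-SVP, to within 1.0 kcal/mol in eight cases of ten; the barriers themselves move at least twice as far: 2.7 kcal/mol in the median against 0.5 kcal/mol; these numbers are on the change of level alone, not on how true either level is.

For this pair the gap's move is 0.7 kcal/mol: within the 1.0 kcal/mol that covers eight cases of ten; the pair's order holds: the pentafluorophenyl member has the lower barrier at B3LYP-D3(BJ)/def2-SVP and at ωB97M-V/def2-TZVP.

How often such an estimate holds was counted on some computed cases of the class; for further cases it may hold less often.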